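In the alkyne `[CH:5]#[C:6]Cc1ccc(OC)cc1`, the terminal carbon C5 carries one hydrogen, and C6, its partner in the triple bond, carries a methylene group that links it to a benzene ring with a methoxy group in the para position. In the sulfenic acid `C[S:9][OH:1]`, the sulfur S9 bears a methyl group and O1, and O1 bears the hydrogen H1. With its atoms labelled, the step as drawn is `COc1ccc(C[C:6]#[CH:5])cc1.C[S:9][OH:1]>>COc1ccc(C[C:6](=[CH2:5])[S@@:9](C)=[O:1])cc1`. The step drawn here, read from left to right, is a syn addition of a sulfenic acid to an alkyne over five centres, giving the vinyl sulfoxide. The product side holds a single molecule, `[CH2:5]=[C:6](Cc1ccc(OC)cc1)[S@@:9](C)=[O:1]`. Two bonds are new there, C5-H1 and C6-S9, and one is gone, O1-H1, so H1 passes from O1 to C5. The sulfur thus sits on the internal alkyne carbon C6, and the hydrogen on the terminal carbon C5. C5 now bears two hydrogens and forms a methylene end. C5-C6, drawn triple in the alkyne, is drawn double in the product. C6 bears the benzylic methylene group and S9. At S9 stand the methyl group, C6 and O1, with the sulfur-oxygen link drawn double and the configuration at sulfur drawn as defined. By reaction energy is meant the difference between the separate, relaxed molecules of the two sides; all energies are electronic energies in the gas phase; one set of geometries, optimised at B3LYP-D3(BJ)/def2-SVP, serves both levels. This step's reaction energy is -29.3 kcal/mol at B3LYP-D3(BJ)/def2-SVP and -32.5 kcal/mol at ωB97M-V/def2-TZVP; the shift is -3.2 kcal/mol. Over 289 counted steps of this class, the same change of level shifts the reaction energy by -4.4 kcal/mol in the median, by -5.1 kcal/mol to -2.8 kcal/mol in eight of ten; among those counted, this step lies inside that span. On a further step of the class, take 4.4 kcal/mol off the value at B3LYP-D3(BJ)/def2-SVP, and the result estimates its reaction energy at ωB97M-V/def2-TZVP, with a margin of 1.6 kcal/mol, as far as that span reaches from the median; that margin is on the change of level alone. For this step the rule yields -29.3 kcal/mol less 4.4 kcal/mol, that is -33.7 kcal/mol; the value computed at ωB97M-V/def2-TZVP is -32.5 kcal/mol, 1.2 kcal/mol away, inside the margin.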